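A: Read `C[CH:3]([OH:2])[CH:9](C)C[N:8]=[O:6]` as drawn. C3 carries a methyl group and the hydroxyl group, O2 with H2. Its neighbour C9 carries a methyl group and a methylene group, and that methylene holds the nitroso group, N8 double-bonded to O6.

B: And the products?

A: `C[CH:3]=[O:2]` and `C[CH:9]1C[N:8]1[OH:6]`. The bond C3-C9 breaks and O2-H2 breaks. The bond C9-N8 forms and O6-H2 forms. C3-O2 rises to a double bond, and N8-O6 drops to a single bond.

B: So C9, the methylene carbon and N8 end up in a three-membered ring, with a hydroxyl group on the nitrogen. What does the saddle point look like?

A: The reacting atoms there form a ring of six atoms: H2, O2, C3, C9, N8, O6. The saddle point and the minima on both sides were optimised at B3LYP-D3(BJ)/def2-SVP; every further level is a single point on those structures.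

B: Then my questions. How high is the barrier, and how does the number differ at the further levels? State your convention before any energy.

A: Here it is: unless something else is named, an energy here is an electronic energy at B3LYP-D3(BJ)/def2-SVP in the gas phase, and a barrier is counted from the minimum at the reactant end of the path.

B: Start with the dispersion term, since dropping it leaves everything else in place.

A: At B3LYP-D3(BJ)/def2-SVP, in electronic energy, the D3(BJ) dispersion term moves the barrier, counted from the minimum at the reactant end of the path, by 0.8 kcal/mol, which counts as about the same.

B: Next the two levels with the triple-zeta basis set. What does the change do there?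

A: For one of them, in electronic energy in the gas phase, the change from B3LYP-D3(BJ)/def2-SVP to M06-2X/def2-TZVP//B3LYP-D3(BJ)/def2-SVP raises the barrier, counted from the minimum at the reactant end of the path, by 7.1 kcal/mol.

B: And for the other one?

A: There, in electronic energy in the gas phase, the change from B3LYP-D3(BJ)/def2-SVP to ωB97M-V/def2-TZVP//B3LYP-D3(BJ)/def2-SVP raises the barrier, counted from the minimum at the reactant end of the path, by 9.1 kcal/mol.

B: Now the barriers themselves, in that same order of levels.

A: Across the four levels, the barrier in electronic energy above the minimum at the reactant end of the path in the gas phase, always with the saddle point and the minima on both sides as optimised at B3LYP-D3(BJ)/def2-SVP, comes to 52.1 kcal/mol at B3LYP-D3(BJ)/def2-SVP, 53.0 kcal/mol at B3LYP/def2-SVP, 59.2 kcal/mol at M06-2X/def2-TZVP and 61.2 kcal/mol at ωB97M-V/def2-TZVP.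

B: The reaction energies remain. What separates the two ends of the path at the geometry's own level?

A: The computed value is a 14.0 kcal/mol reaction energy in electronic energy between the minima at the two ends of the path at B3LYP-D3(BJ)/def2-SVP in the gas phase.

B: And with the dispersion term left out?

A: That single point has a 10.0 kcal/mol reaction energy in electronic energy between the minima at the two ends of the path at B3LYP/def2-SVP//B3LYP-D3(BJ)/def2-SVP in the gas phase.

B: Then the last two levels.

A: One of them yields an 11.6 kcal/mol reaction energy in electronic energy between the minima at the two ends of the path at M06-2X/def2-TZVP//B3LYP-D3(BJ)/def2-SVP in the gas phase.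

B: And the final one?

A: It comes out as a 13.6 kcal/mol reaction energy in electronic energy between the minima at the two ends of the path at ωB97M-V/def2-TZVP//B3LYP-D3(BJ)/def2-SVP in the gas phase.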